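Take the bonds that have to be made and broken in this reaction, read from its labels: `CC(=O)[C@@H:7]([CH2:3]c1ccccc1)[O:6][CH:9]=[O:8]>>CC(=O)/[CH:7]=[CH:3]\c1ccccc1.[O:6]=[CH:9][OH:8]`. The step drawn here, read from left to right, is an ester pyrolysis (syn elimination of an acid from a carboxylic or carbonic ester).

Which bonds are they, then? H3-O8 forms, H3-C3 breaks and C7-O6 breaks. Three further bonds stay in place and change their order: C3-C7 rises to a double bond, O6-C9 rises to a double bond, and C9-O8 drops to a single bond.

What are the molecules? On the left you have one molecule, `CC(=O)[C@@H:7]([CH2:3]c1ccccc1)[O:6][CH:9]=[O:8]`, a formate ester. O6 joins C7 to the formyl carbon C9, and C9 carries O8 as its carbonyl oxygen, along with one hydrogen of its own. On the right stand two molecules. `[O:6]=[CH:9][OH:8]` is formic acid, and it holds O6, C9, O8 and H3: O6 is now its carbonyl oxygen, and O8 is its hydroxyl oxygen, with H3 attached. The other product, `CC(=O)/[CH:7]=[CH:3]\c1ccccc1`, is an unsaturated ketone, and C7 and C3 are the two ends of its carbon-carbon double bond.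

What sits on the reacting atoms? C7 bears the acetyl group, whose ketone carbonyl carbon is bonded directly to C7, and it carries one hydrogen besides O6 and C3. It is also the stereocentre of the reactant as drawn. C3 is a methylene carbon: it carries H3, a second hydrogen that stays where it is, and the phenyl group. Each carbon of the new double bond therefore keeps one group, C7 the acetyl group and C3 the phenyl group, and the product is drawn with those two groups cis. C9 bears its hydrogen and no carbon group.

Where does H3 go? It passes from C3 to O8, the carbonyl oxygen of the formate group, and O6 departs from C7 in the same step. How many atoms take part? At the saddle point the reacting atoms form a ring of six, H3, C3, C7, O6, C9 and O8, and the carbonyl of the acetyl group lies s-cis to the forming C3-C7 double bond.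

Energies are electronic, at B3LYP-D3(BJ)/def2-SVP in the gas phase, counted from the minimum at the reactant end of the path; how far a bond has come means the share made of its change in Wiberg bond order between the path's two ends. The step has a barrier of 46.4 kcal/mol and a reaction energy of +4.0 kcal/mol. At the saddle point H3-O8 measures 1.37 Å (bond order 0.32), H3-C3 measures 1.28 Å (bond order 0.50) and C7-O6 measures 2.06 Å (bond order 0.33). 50%: so far, on the mean, the three forming and breaking bonds have come at the saddle point; over 208 steps of the class, computed alike, the median is 53%, and the middle eight tenths run from 50% to 55%: this step lies at the lower edge of that span, within a point of its end. These steps split at their median reaction energy, +8.8 kcal/mol: the less uphill half has its saddle points at a median of 52%, the other half at 53%: within a point of each other: in this class the two halves do not part; this step is of the less uphill half. Its class beside two others computed alike, in the order of their median reaction energies; each gives that median and the median of how far the bonds have come at the saddle points: 52 steps of the kind a hydroboration of an alkyne by a free monomeric borane, boron and hydrogen adding to one side over four centres: -48.6 kcal/mol, 28%; 470 steps of the kind a 1,3-dipolar cycloaddition of an azide to an alkene: -20.4 kcal/mol, 35%; this step's own class, 208 steps: +8.8 kcal/mol, 53%. Eight of ten or more of the steps of this step's class keep within 3 points of its median; allow for as much on a next step of the class. On the same geometries the more reliable ωB97M-V/def2-TZVP gives this step a barrier of 53.5 kcal/mol and a reaction energy of +8.8 kcal/mol.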